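A synthetic chemist looks at the drawing first. Each starting material, `O=c1onc(-c2ccccc2Br)o1` and `O=c1onc(-c2ccccc2C(F)F)o1`, is a five-membered ring that carries an aryl group on the ring carbon with no carbonyl oxygen. In the labelled reaction `O=[c:7]1[o:2][n:1][c:8](-[c:9]2ccccc2Br)[o:6]1>>O=[C:7]=[O:2].Brc1cccc[c:9]1[N:1]=[C:8]=[O:6]`, C8 holds the aryl ring through C9, N1 is bonded to O2, and O6 links C8 to the carbonyl carbon C7. On the way to carbon dioxide and the aryl isocyanate, C9-N1 forms, C9-C8, N1-O2 and C7-O6 break, and C8-O6 and O2-C7 each rise to a double bond. The aryl ring moves from carbon to nitrogen.

The one change between the two reactions is the group on the ring carbon next to C9: bromo in one member, difluoromethyl in the other. That ring carbon is next to a reacting atom and gains or loses no bond itself.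

The forecaster pictured the aryl ring bridging between C8 and an electron-poor nitrogen. It reasoned that an electron-rich ring should migrate to such a nitrogen with the greater ease. The forecaster expected bromine to offer a lone pair to that nitrogen as the ring swings over. It reasoned that the difluoromethyl group has no lone pair to give and would leave the migrating carbon poorer in electrons. The forecaster concluded that the bromo member would have the lower barrier, and it guessed a figure for the gap.

Unless something else is named, an energy here is an electronic energy at ωB97M-V/def2-TZVP on geometries from B3LYP-D3(BJ)/def2-SVP in the gas phase, and a barrier is counted from the reactant at its lowest located minimum. For the ordering of the two members, the blind forecast that the bromo member would have the lower barrier holds: the barrier in electronic energy above the reactant at its lowest located minimum at ωB97M-V/def2-TZVP//B3LYP-D3(BJ)/def2-SVP in the gas phase for the bromo member, 41.2 kcal/mol, is lower than that for the difluoromethyl member, 43.0 kcal/mol. The blind forecast of 1.5 kcal/mol for the gap by which the bromo member would lie below the other, both barriers taken in electronic energy above the reactant at its lowest located minimum at ωB97M-V/def2-TZVP//B3LYP-D3(BJ)/def2-SVP in the gas phase, came out 0.3 kcal/mol too small, which counts as a hit. The barrier in electronic energy above the reactant at its lowest located minimum at ωB97M-V/def2-TZVP//B3LYP-D3(BJ)/def2-SVP in the gas phase of the difluoromethyl member lies 1.8 kcal/mol above that of the bromo member.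

Now the transition states, bond by bond. The charges are IAO charges and the bond orders are of Wiberg's kind, in the IAO basis, at B3LYP-D3(BJ)/def2-SVP. Start with C9, the atom that swaps partners and stands next to the changed group. C9-C8 and C9-N1 are about equally far along at the transition state of the bromo member.

The next bond to ask about is N1-O2, the link that the arriving ring carbon must displace. N1-O2 is further along than C9-N1 at the transition state of the bromo member, and at the transition state of the bromo member, C9-C8 is less advanced than N1-O2. N1-O2 is further along than C9-N1 at the transition state of the difluoromethyl member, and N1-O2 is further along than C9-C8 at the transition state of the difluoromethyl member.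

C7-O6 and N1-O2 are the two bonds that hold the carbon dioxide unit to the rest. C7-O6 is further along than C9-N1 at the transition state of the bromo member, and at the transition state of the bromo member, C9-C8 is less advanced than C7-O6. C7-O6 is further along than C9-N1 at the transition state of the difluoromethyl member, and at the transition state of the difluoromethyl member, C7-O6 is further along than C9-C8.

On the position along the path, the transition state is central in both members. Setting the two members side by side, the two members are about the same in the share of its change in bond order that C9-N1 has made, the share of its change in bond order that C9-C8 has made, the share of its change in bond order that N1-O2 has made, the share of its change in bond order that C7-O6 has made, the charge on C9, the charge on C8, the charge on N1, the charge on O2, the charge on C7 and the charge on O6, all at the transition state. At the end of the step, the reaction energy in electronic energy between the separate, relaxed molecules of the two sides at ωB97M-V/def2-TZVP//B3LYP-D3(BJ)/def2-SVP in the gas phase for the bromo member, -43.3 kcal/mol, is lower than that for the difluoromethyl member, -40.2 kcal/mol.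

Last, the barriers can be read from the method that gave the geometries. The barrier in electronic energy above the reactant at its lowest located minimum at B3LYP-D3(BJ)/def2-SVP in the gas phase for the difluoromethyl member, 40.1 kcal/mol, is higher than that for the bromo member, 38.8 kcal/mol.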